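How high is the barrier to turning the amide in this molecule about its central bond? The answer begins with the drawing: `Cc1n(C(=O)c2c(Cl)cccc2Cl)n[c:6](C)[c:2]1[NH:1][C:5](c1c(Cl)cccc1Cl)=[O:4]`. A pyrazole ring carries a methyl group on C6 and another on the ring carbon at the far side of C2, and the ring nitrogen beside that second methyl carries a benzoyl group with chlorine at both ortho positions. From C2 the chain continues to N1, which holds H1 and is bonded to the carbonyl carbon C5. That carbon bears O4 and a second ring of the same dichlorophenyl kind. The moving part is the bond C5-N1. The motion is a turn around the bond from carbon to nitrogen of an N-aryl amide. Around that bond, O4 sits on C5, while C2 and H1 sit on N1. Behind both geometries and energies stands a neural network potential named OrbMol v2.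

The forecaster took C5-N1 for the partial double bond of a secondary amide and judged that the barrier would mainly reflect the loss of donation from the lone pair on N1 into the carbonyl. The forecaster read the start as the usual trans arrangement, with C2 on the side of O4, and saw the rotation heading toward the less stable cis form. The methyl groups on both sides of C2 ought to hold the pyrazole well twisted from the amide plane, limiting its competition for the lone pair and preserving more resonance than a flat ring would allow. The dichlorophenyl ring on C5, forced nearly perpendicular by its ortho chlorines, seemed to offer little conjugation but to withdraw electrons, making C5 a good acceptor and stiffening the bond a little, while the electron-poor acylated pyrazole pulled modestly the other way by weakening N1 as a donor. Crowding looked modest and both rings could turn edge-on, so the forecaster judged any strain or relief at the transition state to be small. In the gas phase, with no polar surroundings to support the planar form, the forecaster settled on a moderate barrier. The forecaster also pictured N1 pyramidalising at the saddle point and the axis stretching almost to a single bond.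

The calculation then gives its account. Gas-phase electronic energy is meant, measured from the first minimum. The answer to the question is a saddle point 17.5 kcal/mol above the start. The barrier is that of one initial conformer. The guess for the barrier, 17.0 kcal/mol, was 0.5 kcal/mol too low. Just one of the two ways over the top was computed. The side of O4 is held by C2 at the start and by H1 at the end. The end minus the start is -0.8 kcal/mol, too little to call one the lower. The potential imitates ωB97M-V with def2-TZVPD. The path can be followed through its torsions. The torsion angle O4-C5-N1-H1 runs from about 180° through 69° at the saddle to about -5°. The torsion O4-C5-N1-C2 reads -58° in the transition structure, against about -5° at the start and about -165° at the end. At the transition state C2 and H1 straddle the carbonyl plane and lean toward O4. The bond lengths come next. C5-N1 is 1.36 Å at the start, 1.44 Å in the transition structure and 1.37 Å at the end. On the axis at the saddle point the forecaster offered 1.43 Å, which is 0.01 Å too short. At the start C5-O4 is 1.21 Å, at the transition state 1.20 Å, at the end 1.21 Å. At the start the angle sum at N1 is 360°, at the saddle point about 335°, at the end 358°. The departure from flat about C2-N1 reads about 80° in the transition state, against about 65° at the start and about 75° at the end. The group joined through C2-N1 turns as well.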